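In the bicyclic reactant of `COB(OC)[C@@H]1C[C@:2]2(C)[N:1]=[CH:7][C@H:5]1[N:6]=[N:4]2>>COB(OC)[C@@H]1C[C:2](C)=[N:1][CH:7]=[CH:5]1.[N:6]#[N:4]`, a methyl group sits on the bridgehead C2, and a dimethoxyboryl group sits on the ring carbon next to the other bridgehead, C5. The step drawn here, read from left to right, is a retro-Diels-Alder loss of dinitrogen from the bicyclic adduct of an azine and an alkene.

Three bridges of two atoms each join C2 and C5. N1 and C7 form one bridge, with a double bond between them and N1 attached to C2. N4 and N6 form the second, also double-bonded, with N4 attached to C2 and N6 attached to C5. The third consists of a methylene group on C2 and the boron-bearing carbon on C5. C2 carries no hydrogen, while C5 and C7 carry one each.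

Two bonds break, C2-N4 and N6-C5, and the N4-N6 unit departs as dinitrogen, `[N:6]#[N:4]`, with a triple bond between N4 and N6. The other product, `COB(OC)[C@H]1[CH:5]=[CH:7][N:1]=[C:2](C)C1`, is a six-membered ring containing one nitrogen. In it, C2-N1 rises to a double bond, C7-N1 drops to a single bond, and C5-C7 rises to a double bond. C2 now bears the methyl group, the methylene group and N1, and C5 bears one hydrogen.

Counted from the reactant at its lowest located minimum: electronic energies, gas phase, geometries from B3LYP-D3(BJ)/def2-SVP throughout. 7.8 kcal/mol at B3LYP-D3(BJ)/def2-SVP, 6.7 kcal/mol at B3LYP-D3(BJ)/def2-TZVP: this step's barrier moves by -1.1 kcal/mol between the two. Of its class 376 steps are computed alike: for them that move has a median of -1.3 kcal/mol, and eight of ten lie between -1.5 kcal/mol and -1.1 kcal/mol: this step lies at the upper edge of that span. The barrier at B3LYP-D3(BJ)/def2-TZVP of a next step computed alike is estimated by its barrier at B3LYP-D3(BJ)/def2-SVP with the class's median added, give or take 0.2 kcal/mol: eight of ten or more of the counted steps lay inside. With nothing added this step's barriers at B3LYP-D3(BJ)/def2-SVP and at B3LYP-D3(BJ)/def2-TZVP lie 1.1 kcal/mol apart; once the median is added the distance is 0.2 kcal/mol (the sum: 6.5 kcal/mol): within the allowance. The 376 steps counted do not include this step.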